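Student: What does it take for `CC[C@H]1C[C@]1(C)O` to throw out methane in a single step, and how close can one get to the answer from the structures alone?

Tutor: Let us start where a forecaster who saw only the drawings started. The forecaster thought at once of a four-centre elimination, in which the hydroxyl hydrogen would slide across to the methyl carbon. It reasoned that the hydroxyl hydrogen should have no useful acidity as an isolated molecule. It reasoned too that the methyl carbon would have no cause to accept a hydrogen until its link to the ring was largely gone. The forecaster argued that the small ring of reacting atoms would force a bent path on a hydrogen transfer that should prefer to be linear. The forecaster judged that the carbonyl carbon of the product would be uncomfortable in a three-membered ring, so the step should cost energy overall. On all this the forecaster expected a very hard thermal step and named a barrier to go with it. The forecaster inferred that an energy-consuming step should have a late transition state. It pictured the carbon-carbon bond to the methyl group as mostly broken and strongly stretched there, and it expected the oxygen-hydrogen bond to be clearly stretched as well.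

Now read the drawing yourself before we look at any number. The whole change is `CC[C@H]1C[C@@:2]1([OH:3])[CH3:1]>>CC[C@H]1C[C:2]1=[O:3].[CH4:1]`. C2 is a ring carbon of the three-membered ring, and it carries both the hydroxyl oxygen O3 and the methyl carbon C1. H3 sits on O3. To give `CC[C@H]1C[C:2]1=[O:3]` and `[CH4:1]`, O3-H3 breaks, C2-C1 breaks, and C1-H3 forms. C2-O3 rises to a double bond. The ethyl group sits on another ring carbon and takes part in none of these changes. At the saddle point the reacting atoms C1, C2, O3 and H3 form a ring of four atoms.

The geometry of that ring comes next. In the starting alcohol the optimised structure has O3-H3 at 0.97 Å at the reactant end of the path, and the saddle point shows O3-H3 at 1.36 Å at the transition state. On that distance, the forecast of 1.30 Å for O3-H3 came out 0.06 Å too short, which counts as a hit. The hydrogen's other contact is C1-H3 at 1.34 Å, against C1-H3 at 1.10 Å at the product end of the path. The link from the ring to the methyl group starts as C2-C1 at 1.51 Å at the reactant end of the path and is found as C2-C1 at 1.97 Å at the transition state. The forecast of 2.20 Å for C2-C1 came out 0.23 Å too long.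

What moves as the molecule crosses the top? The saddle point has a single imaginary frequency of 1976i cm-1. In that vibration, of the stretching of the three forming and breaking bonds in the imaginary mode, C1-H3 makes up 55%, and of the stretching of the three forming and breaking bonds in the imaginary mode, O3-H3 makes up 44%. For the carbon-carbon bond, of the stretching of the three forming and breaking bonds in the imaginary mode, C2-C1 makes up 1%.

Lengths tell only part of how far each bond has come, and bond orders tell the rest. A word on terms: by bond order is meant the Wiberg bond order in the IAO basis, by charge the IAO charge, at B3LYP-D3(BJ)/def2-SVP. Counted that way, O3-H3 has made 75% of its change in bond order at the transition state, while C2-C1 has made 56% of its change in bond order. For the new bond to hydrogen, C1-H3 has made 32% of its change in bond order. The carbonyl in the making appears as C2-O3 with a bond order of 1.20. The calculation also gives a synchronicity of 0.80 at the transition state, and the path has a single stage. Then, on average the three forming and breaking bonds stand at 55% of their change in bond order at the transition state. As to where the saddle point lies along the way, the blind forecast that the transition state would be late does not hold: this is a central transition state.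

The charges of the methyl carbon are worth a glance too. C1 begins with a charge of -0.40 e on C1 at the reactant end of the path and carries a charge of -0.56 e on C1 at the transition state. The hydrogen in flight begins with a charge of 0.34 e on H3 at the reactant end of the path and carries a charge of 0.38 e on H3 at the transition state.

That leaves your question of what it takes. For the convention, energies are given in electronic energy at ωB97M-V/def2-TZVP//B3LYP-D3(BJ)/def2-SVP in the gas phase, unless something else is named, and a barrier is counted from the minimum at the reactant end of the path. From alcohol to ketone plus methane the computed path has a 21.8 kcal/mol reaction energy in electronic energy between the minima at the two ends of the path at ωB97M-V/def2-TZVP//B3LYP-D3(BJ)/def2-SVP in the gas phase. The climb to the four-membered saddle point comes out as a 96.4 kcal/mol barrier in electronic energy above the minimum at the reactant end of the path at ωB97M-V/def2-TZVP//B3LYP-D3(BJ)/def2-SVP in the gas phase. For the height, the blind forecast of 90.0 kcal/mol for the barrier in electronic energy above the minimum at the reactant end of the path at ωB97M-V/def2-TZVP//B3LYP-D3(BJ)/def2-SVP in the gas phase came out 6.4 kcal/mol too low.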